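Student: In `C[C:3]1=[C:4](C(F)(F)F)[CH2:8][N:6]=[N:7][CH2:2]1>>C[C:3]([C:4](C(F)(F)F)=[CH2:8])=[CH2:2].[N:6]#[N:7]`, which bonds have to be made and broken, and what stands on each side of the step?

Tutor: Two bonds have to break, C8-N6 and C2-N7. The bonds to be made come from changes of order: C8-C4 rises to a double bond, C3-C2 rises to a double bond, and N7-N6 rises to a triple bond, while C4-C3 drops to a single bond.

As drawn, from left to right, this step is a retro-Diels-Alder loss of dinitrogen from a 3,6-dihydropyridazine to a diene.

Now take the molecules one at a time. The reactant, `C[C:3]1=[C:4](C(F)(F)F)[CH2:8][N:6]=[N:7][CH2:2]1`, is a six-membered ring of four carbons and two nitrogens. In it, C3 and C4 share a double bond, and N6 and N7 share another. C8 links C4 to N6, and C2 links N7 to C3. Both C8 and C2 are methylene carbons, each carrying two hydrogens. C3 bears a methyl group and C4 bears a trifluoromethyl group. The product side has two separate molecules. One is the open-chain diene `[CH2:2]=[C:3](C)[C:4](=[CH2:8])C(F)(F)F`, whose methylene ends are C8 and C2. The other is dinitrogen, `[N:6]#[N:7]`, made of N6 and N7.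

The geometries come from B3LYP-D3(BJ)/def2-SVP and stay the same at both levels; each reaction energy is taken between the separate, relaxed molecules of the two sides; the comparison is of electronic energies in the gas phase.

From B3LYP/def2-SVP to B3LYP-D3(BJ)/def2-SVP this step's reaction energy goes from -33.4 kcal/mol to -29.7 kcal/mol; that is a shift of +3.7 kcal/mol.

In this class, with 345 steps counted, the shift has a median of +3.9 kcal/mol, eight of ten from +3.3 kcal/mol to +5.6 kcal/mol; this step is among those counted and lies inside that span.

With a further step of this class in hand, the estimate of the reaction energy at B3LYP-D3(BJ)/def2-SVP is the value at B3LYP/def2-SVP plus 3.9 kcal/mol, allowing 1.7 kcal/mol, that span's farthest reach from its median; such a margin covers the move from one level to the other and says nothing of the error left at the second.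

Applied to this step, the rule turns -33.4 kcal/mol into -29.5 kcal/mol (plus 3.9 kcal/mol), against -29.7 kcal/mol at B3LYP-D3(BJ)/def2-SVP; the difference, 0.2 kcal/mol, is inside the margin. With the geometries unchanged, a better level, ωB97M-V/def2-TZVP, gives this step a reaction energy of -35.5 kcal/mol.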